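Notes to self on one radical step. The forecaster could see the structures, the bonds that change, the level, the medium and what was asked. It could see no number of the calculation: every energy and every length was hidden. The step as drawn: `c1cc(c(C(C)(C)C)cc1)OCC(=O)N[c:2]1[cH:9][cH:7]c(O)c(c1)OC.[CH3:1]>>C(N[C:2]1C=C(C(O)=[CH:7][C@@H:9]1[CH3:1])OC)(COc1c(C(C)(C)C)cccc1)=O`. As drawn, the step is an addition of a small carbon radical to a ring carbon of a six-membered aromatic ring.

Reading the drawing: on the left C9 is a ring carbon bearing hydrogen, and C2, its neighbour, carries the amide nitrogen. The bond C9-C1 forms, and no bond breaks. C2-C9 and C9-C7 are ring bonds of the substrate, and each turns into a single bond in the product.

The forecaster reasoned that the partial loss of aromatic character would be the cost. It thought the new carbon-carbon sigma bond should more than repay that cost, so the step should be exothermic overall, though not strongly. The forecaster pictured the unpaired electron of the adduct as shared among C2, C7 and the methoxy-bearing carbon. The amide nitrogen and the methoxy oxygen should stabilise that spin through their lone pairs. That stabilisation should lower the electronic barrier slightly compared with plain benzene. Combining two species into one should add an entropy penalty on top of the electronic barrier. The forecaster concluded that the free energy barrier would be made of those two parts. It reasoned that an exothermic step with such a barrier should have an early transition state. The forming C9-C1 bond should therefore stay long there.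

Now the calculation, and energies need a convention: gas-phase free energy (low modes treated after Grimme, at 298 K and 1 atm) is meant, counted from the isolated molecules. A neural network potential named OrbMol v2 produced both geometries and energies.

The addition has a barrier of 18.4 kcal/mol. The blind forecast of 16.5 kcal/mol for the barrier turned out 1.9 kcal/mol too low. Across the whole step the calculation gives a -4.7 kcal/mol reaction energy, between the separated, relaxed molecules of the two sides. The path began from a single starting conformer.

On to the geometry. On the reactant side the ring shows C2-C9 at 1.39 Å at the path's reactant end and a C9-C7 distance of 1.39 Å at the reactant end of the path. The product side has a C2-C9 length of 1.50 Å at the end of the path, a C9-C7 distance of 1.50 Å at the end of the path and a C9-C1 distance of 1.54 Å at the product end of the path. The saddle point shows C2-C9 measuring 1.41 Å at the transition state and a C9-C7 distance of 1.41 Å at the transition state. For the new bond, the computed structure has C9-C1 at 2.19 Å at the transition state. The forecast of 2.27 Å for C9-C1 came out 0.08 Å too long. The potential was trained to match ωB97M-V/def2-TZVPD. The energy of the separated reactants was raised by four tenths of a kcal/mol, a shift fitted to DFT on steps of this kind.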